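`N#Cc1ccc([N:1]=[N+:6]=[N-:9])cc1.O=[N+]([O-])[CH:8]=[CH2:3]`

Trust nothing yet, and start with the ring of five atoms in which the bonds change: N1, N6 and N9 of the azide, then C3 and C8 of the alkene. As drawn, the reaction runs `N#Cc1ccc([N:1]=[N+:6]=[N-:9])cc1.O=[N+]([O-])[CH:8]=[CH2:3]>>N#Cc1ccc([N:1]2[N:6]=[N:9][CH2:3][C@@H:8]2[N+](=O)[O-])cc1`. The step drawn here, read from left to right, is a 1,3-dipolar cycloaddition of an azide to an alkene.

Read the left side with care. N1 carries the benzene ring, and the cyano group stands across that ring from N1. N6 bears a formal plus charge, and N9 bears a formal minus charge. C8 carries the nitro group, while C3 is the methylene end of the alkene. On the right side N1 is joined to C8, and N9 is joined to C3. Two bonds form, then: N1-C8 and N9-C3. N1-N6 drops to a single bond, and C8-C3 drops to a single bond. The nitro group stays on C8 and the benzene ring stays on N1 across the arrow. That much the drawing commits to. It carries no distance and no energy, and those have to come from the calculation.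

The setting, unless another is named: electronic energy, B3LYP-D3(BJ)/def2-SVP, the gas phase; a barrier is measured from the complex of the two partners. The bond orders are of Wiberg's kind, in the IAO basis. The atoms to test are N1 and C8, and with them N9 and C3. How far apart do these pairs stand at the opening of the stretch? The point at 1% of the stretch of the path in which the bonds change has an electronic energy at B3LYP-D3(BJ)/def2-SVP in the gas phase of 6.9 kcal/mol above the complex of the two partners, with 2.58 Å for N1-C8 (bond order 0.05), 2.54 Å for N9-C3 (0.07).

The ring of N1, N6, N9, C3 and C8 is still the place to watch. Where on the stretch does the transition state lie? The transition state comes at 45% of the stretch of the path in which the bonds change. And what do the bond orders make of that position? Early or late is judged here by the bond orders: on average the two forming bonds have come 38% of their way at the transition state (early under 40%, late over 60%), which makes it early; the place on the way, in per cent of the stretch, is a second measure. How high does that transition state stand? The calculation gives a barrier in electronic energy above the complex of the two partners at B3LYP-D3(BJ)/def2-SVP in the gas phase that comes to 18.3 kcal/mol. A sceptic wants a second figure, and it is a barrier in electronic energy above the complex of the two partners at ωB97M-V/def2-TZVP//B3LYP-D3(BJ)/def2-SVP in the gas phase that comes to 22.4 kcal/mol. The path has a single stage.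

The labels to hold in view now are N1-C8 and N9-C3. What do their lengths and bond orders come to just beyond the transition state? The point at 51% of the stretch of the path in which the bonds change has an electronic energy at B3LYP-D3(BJ)/def2-SVP in the gas phase of 17.7 kcal/mol above the complex of the two partners, with 2.12 Å for N1-C8 (bond order 0.38), 1.90 Å for N9-C3 (0.56). At 51% of that stretch the path is not yet at its end: the energy there lies 39.1 kcal/mol above the minimum at the product end of the path. The calculation closes on a -21.4 kcal/mol reaction energy in electronic energy between the minima at the two ends of the path at B3LYP-D3(BJ)/def2-SVP in the gas phase.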